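`[CH:1]#[N+:5][CH2-:6].CCO[C:2]#[CH:7]>>CCO[C:2]1=[CH:7][CH2:6][N:5]=[CH:1]1`

`[CH:1]#[N+:5][CH2-:6].COC[C:2]#[CH:7]>>COC[C:2]1=[CH:7][CH2:6][N:5]=[CH:1]1`

Taken from left to right as drawn, each of the two reactions is a 1,3-dipolar cycloaddition of a nitrile ylide to an alkyne.

The ethoxy member and the methoxymethyl member have the same nitrile ylide on the left-hand side, a three-atom chain with N5 in the middle, C1 at its methine end and C6 at its methylene end. The second molecule on the left of each is a terminal alkyne, with C2 triply bonded to C7 and hydrogen on C7. On the right-hand side of each stands a single five-membered ring. Its atoms run C1, C2, C7, C6, N5. Two bonds are new: C1-C2 and C6-C7. C2-C7 is drawn double on the right, as is the ylide's carbon-nitrogen triple bond, and the formal charges on N5 and C6 are gone. The one group that is changed stands on C2, an atom whose bonds change, on both sides. In the ethoxy member, the group's oxygen is bonded to C2; in the methoxymethyl member, a methylene carbon lies between C2 and the oxygen.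

Structures are not part of the comparison: reactants and products are the gas-phase ones in both media; neither the kind of energy nor the level changes: each number is an electronic reaction energy at B3LYP-D3(BJ)/def2-SVP; lower means further towards the negative; at 1.0 kcal/mol or less apart, two reaction energies are too close to call; for both members the reaction energy is taken between the separate, relaxed molecules of the two sides, right-hand side less left-hand side.

The ethoxy member's reaction energy in the gas phase amounts to -100.9 kcal/mol, the methoxymethyl member's to -93.7 kcal/mol: the ethoxy member is lower in reaction energy by 7.2 kcal/mol.

The reaction energies in a conductor-like polarizable continuum model of toluene are -99.9 kcal/mol (the ethoxy member) and -93.0 kcal/mol (the methoxymethyl member): the ethoxy member is lower in reaction energy by 6.9 kcal/mol.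

Run the methoxymethyl member's reaction forwards and the ethoxy member's backwards, on paper: the energy of that exchange is the methoxymethyl member's reaction energy less the ethoxy member's.

Putting the conductor-like model of toluene in place of the gas phase shifts the ethoxy member's reaction energy by +1.0 kcal/mol and the methoxymethyl member's by +0.7 kcal/mol; the difference reads +7.2 kcal/mol in the gas phase and +6.9 kcal/mol in the conductor-like model of toluene and so changes by 0.3 kcal/mol.

In this class, where 330 pairs of 305 reactions are counted, one reaction energy shifts by 0.6 kcal/mol and a pair's difference by 0.2 kcal/mol (median sizes); in eight pairs out of ten the difference changes by 0.3 kcal/mol at most; for the 193 pairs that can be ranked in the gas phase, the ranking in the conductor-like model of toluene is the same in 183, reversed in none and too close to call in 10; this pair is one of the pairs counted for the class.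

If a pair is a new one of this class, estimate the difference in the conductor-like model of toluene by the one in the gas phase; eight times out of ten the two lie within 0.3 kcal/mol; the ranking is kept in 183 of 193 ranked pairs; single reaction energies are shifted at least twice as much, 0.6 kcal/mol against 0.2 kcal/mol in the median; what is measured is the change of medium, not the error of the continuum model.

The rule, applied to this pair, misses by 0.3 kcal/mol, within the 0.3 kcal/mol allowed; the ranking is the same both times: the ethoxy member lies lower in the gas phase and in the conductor-like model of toluene.

How often such an estimate holds was counted on some computed cases of the class; for further cases it may hold less often.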